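Take the bonds to be made and broken from the drawing: `[CH3:9][OH:8].C/[N:3]=[CH:7]/CCC#N>>[CH2:9]=[O:8].C[NH:3][CH2:7]CCC#N`. As drawn, from left to right, this step is an uncatalysed transfer of two hydrogens from an alcohol to an imine. H9-C7 and H8-N3 form; H9-C9 and O8-H8 break. The alcohol is methanol, `[CH3:9][OH:8]`, whose C9 carries H9 and whose O8 carries H8. H9 passes from C9 to C7, and H8 passes from O8 to N3. The imine `C/[N:3]=[CH:7]/CCC#N` has a methyl group on N3, and C7 carries one hydrogen of its own and a chain of two methylene groups ending in a cyano group. C9-O8 rises to a double bond, which gives formaldehyde, `[CH2:9]=[O:8]`. C7-N3 drops to a single bond, which gives the amine `C[NH:3][CH2:7]CCC#N`, with the former H8 on N3 and the former H9 on C7 beside the hydrogen already there. One level serves throughout, B3LYP-D3(BJ)/def2-SVP, and the energies are electronic; the geometries are those optimised in the gas phase, and a solvent model enters by single-point energies on them; as its zero a barrier has the separated molecules. For this step a barrier of 20.8 kcal/mol in the gas phase stands beside one of 22.1 kcal/mol in a conductor-like polarizable continuum model of acetonitrile: the change of medium shifts the barrier by +1.3 kcal/mol. Taking the 167 counted steps of the class together, eight of ten shifts lie from +0.6 kcal/mol to +1.9 kcal/mol, around a median of +1.3 kcal/mol; this step is one of the counted; it lies within that span. When a further step of the class is taken up, add 1.3 kcal/mol to its barrier in the gas phase to estimate the one in the conductor-like model of acetonitrile, in most cases within 0.7 kcal/mol, the farthest that the span runs from its median; what the margin covers is the shift's spread among the counted steps, not a model's error; the margin of this class is larger than half of its median shift (0.7 kcal/mol against 1.3 kcal/mol): in eight of ten counted steps the barrier shifts the same way, by +0.6 kcal/mol at one end and +1.9 kcal/mol at the other. For the step at hand, 20.8 kcal/mol plus 1.3 kcal/mol gives 22.1 kcal/mol, the very value computed in the conductor-like model of acetonitrile, to the tenth; the barrier in the gas phase, left as it is, lies 1.3 kcal/mol from the value computed in the conductor-like model of acetonitrile.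

How often such an estimate holds was counted on some computed cases of the class; for further cases it may hold less often.

This step's gas-phase barrier is better taken from ωB97M-V/def2-TZVP, which on the same geometries gives 30.8 kcal/mol.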